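`COc1ccccc1[C@H:9](C)[c:8]1[n:3][o:1][c:6](=O)[o:5]1>>COc1ccccc1[C@H:9](C)[N:3]=[C:8]=[O:5].O=[C:6]=[O:1]`

`CC[C@@H:9](C)[c:8]1[n:3][o:1][c:6](=O)[o:5]1>>CC[C@@H:9](C)[N:3]=[C:8]=[O:5].O=[C:6]=[O:1]`

The two reactions drawn here belong to one class: read from left to right, each is a loss of carbon dioxide from a dioxazolone to an isocyanate (the Lossen type).

The single change between the two structures: the group on C9, a 2-methoxyphenyl group in the 2-methoxyphenyl member and an ethyl group in the ethyl member. Besides that group, C9 bears a hydrogen and a methyl group, and its fourth bond goes to the ring carbon C8. The dioxazolone ring has five atoms, and one of its carbons carries a carbonyl oxygen outside the ring. Going round from C8: N3, O1, C6, O5, and back to C8. C6 is the carbon with that carbonyl oxygen.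

Bond changes, the same in both members: C9-N3 forms, C9-C8 breaks, N3-O1 breaks and C6-O5 breaks. C8-O5 rises to a double bond, and O1-C6 rises to a double bond. The ring is gone in the products.

Where the varied group sits: directly on C9, an atom that gains one bond and loses another, with C8 replaced by N3 as its neighbour. In the 2-methoxyphenyl member, one carbon of the phenyl ring is bonded to C9, and the methoxy group stands on the neighbouring ring carbon. In the ethyl member, a methylene carbon is bonded to C9, and that carbon carries a methyl end.

Products: the isocyanate, with C9 on N3 and the chain N3, C8, O5; and carbon dioxide, made of C6, O1 and the carbonyl oxygen. C9 keeps its hydrogen, its methyl group and the varied group.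

Two barriers that lie 1.0 kcal/mol or less apart count as too close to call; the energies at both levels rest on the geometries optimised at B3LYP-D3(BJ)/def2-SVP; the two barriers have the same kind of zero: the reactant at its lowest located minimum; the kind of energy and the medium stay the same throughout: electronic energy, in the gas phase.

At M06-2X/def2-TZVP, the 2-methoxyphenyl member has a barrier of 45.8 kcal/mol and the ethyl member one of 44.7 kcal/mol, a gap of 1.1 kcal/mol with the ethyl member as the lower.

For the 2-methoxyphenyl member the barrier at ωB97M-V/def2-TZVP is 42.3 kcal/mol, for the ethyl member it is 40.9 kcal/mol; the ethyl member's is the lower by 1.4 kcal/mol.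

Between M06-2X/def2-TZVP and ωB97M-V/def2-TZVP the two barriers move by -3.5 kcal/mol (the 2-methoxyphenyl member) and -3.8 kcal/mol (the ethyl member); the gap, the ethyl member's barrier less the 2-methoxyphenyl member's, goes from -1.1 kcal/mol to -1.4 kcal/mol: a move of 0.3 kcal/mol.

Among 269 counted pairs that 190 reactions of the class form, a barrier's move has a median size of 4.6 kcal/mol, a gap's move one of 0.1 kcal/mol, and eight of ten gaps move by no more than 0.2 kcal/mol; the order that is called at M06-2X/def2-TZVP, in 44 pairs, stands at ωB97M-V/def2-TZVP in 42, is turned round in none and is too close to call in 2; the count takes in this pair too.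

When a further pair of the class is taken up, what the gap is at M06-2X/def2-TZVP serves as the estimate at ωB97M-V/def2-TZVP, and eight of ten stay within 0.2 kcal/mol of that; a barrier by itself moves by 4.6 kcal/mol in the median, at least twice as far as a gap (0.1 kcal/mol); what is counted is what the change of level does to a pair's gap, not the error of either level.

With 0.3 kcal/mol, the move of this pair's gap lies beyond the allowance of 0.2 kcal/mol; the ethyl member has the lower barrier at M06-2X/def2-TZVP and at ωB97M-V/def2-TZVP alike: the order holds.

How often such an estimate holds was counted on some computed cases of the class; for further cases it may hold less often.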